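Read from left to right, `CO[C:5](=[S:1])[O:9][c:4]1ccc(C(F)(F)F)cc1>>CO[C:5]([S:1][c:4]1ccc(C(F)(F)F)cc1)=[O:9]` puts a methoxy group on C5, and that same carbon also bears S1 and O9. As drawn, from left to right, this step is a 1,3 shift of an aryl group from oxygen to sulfur in O-aryl thiono compounds.

What stands at each reacting atom in the starting molecule? C5 has three neighbours and no hydrogen. S1 is joined to C5 by a double bond and to nothing else. O9 has two neighbours, C5 and C4, both through single bonds. C4 is a carbon of a benzene ring, and the ring carbon opposite C4 carries the trifluoromethyl group. Each ring carbon next to C4 bears a hydrogen. No atom carries a formal charge.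

How are the two atoms that exchange the ring related? O9 and S1 are linked through C5 alone, so both are neighbours of one carbon. Reactant and product hold the same atoms, and no second molecule enters the step.

Which bonds change at the ring carbon? C4 is the one ring atom that takes part. C4-O9 breaks and C4-S1 forms.

What changes between C5 and its two neighbours O9 and S1? C5-S1 drops to a single bond, and O9-C5 rises to a double bond.

What is new in the product, `CO[C:5]([S:1][c:4]1ccc(C(F)(F)F)cc1)=[O:9]`? S1 now links C5 to the ring, and O9 is a terminal oxygen with C5 as its one neighbour.

In the steps of this class one molecule passes through the saddle point; either barrier is a height above the reactant at its lowest located minimum; energies, harmonic frequencies and geometries are from B3LYP-D3(BJ)/def2-SVP, the gas ideal, 1 atm, 298.15 K. Zero-point energy, thermal enthalpy and entropy all change on the way up; the first two changes, and minus the temperature times the third, make the electronic barrier a free energy of activation. A barrier of 42.1 kcal/mol in free energy stands beside this step's electronic barrier of 42.4 kcal/mol: the correction is -0.3 kcal/mol. The class is counted over 253 steps: their median correction is -1.1 kcal/mol, and four in five of them fall between -1.8 kcal/mol and -0.4 kcal/mol; the step told here lies over that range. The electronic barrier of a further step, lowered by 1.1 kcal/mol, estimates the barrier in free energy; the margin, 0.7 kcal/mol, was enough for at least four in five counted steps. 42.4 kcal/mol less 1.1 kcal/mol leaves 41.3 kcal/mol; computed: 42.1 kcal/mol; the gap, 0.8 kcal/mol, lies outside the margin.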